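`[Rh+2:2]<-1<-2<-3<-4([O:4]C(=[O:1])C(C)(C)C)(<-[n:3]5c(c6c(cc5-c5ccc(cc5)OC)cccc6)-c5[cH:5]c(ccc5)OC)<-[cH-]5[cH]1[cH]4[cH]3[cH]25`

Beside the metal Rh2 lie the groups that matter in this step, with the isoquinoline nitrogen N3 holding an aryl ring up to the rhodium: `[Rh+2:2]<-1<-2<-3<-4([O:4]C(=[O:1])C(C)(C)C)(<-[n:3]5c(c6c(cc5-c5ccc(cc5)OC)cccc6)-c5[cH:5]c(ccc5)OC)<-[cH-]5[cH]1[cH]4[cH]3[cH]25>>[Rh+2:2]1<-2<-3<-4<-5(<-[cH]6[cH-]5[cH]2[cH]4[cH]63)(<-[n:3]2c(c3ccccc3cc2-c2ccc(cc2)OC)-c2[c:5]1c(ccc2)OC)<-[O:4]=C([OH:1])C(C)(C)C`

Both energies and geometries were produced by a neural network potential named OrbMol v2. An arrow in the drawing shows a ligand atom that lends electrons to the metal, and neighbouring carbons with arrows are held side-on as one unit. In the starting complex Rh2 carries cyclopentadienyl and pivalate. The drawing omits it, but at the start C5 is in contact with Rh2. As drawn, Rh2-C5 and H5-O1 form, and C5-H5 breaks. What happens here is a metalation of an aromatic carbon by rhodium, with the proton passed to a bound carboxylate. The aryl ring carries a methoxy group on the carbon beside C5, and O1 is the outer oxygen of the pivalate. In the end form the pivalate has become an acid held through O4, and a five-membered ring runs through Rh2, N3 and C5.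

The forecaster saw a note on the starting form, the drawing and the kind of step, and no number. The forecaster reasoned that the bare ring, smaller and less electron-rich than a permethylated one, left the cationic rhodium electrophilic and open to the arene, and that the nitrogen organised the aryl ring for a five-membered closure, with part of the reorganisation already paid for by the contact at the start. The forecaster took the free oxygen of the pivalate to be strongly basic in the gas phase, with the bulky alkyl group pushing it toward the arene at little penalty. Against this the forecaster set the methoxy group, which crowded the site, and the twist the biaryl needed toward planarity, which pressed against the peri hydrogen of the isoquinoline, though the oxygen's inductive pull slightly acidified the hydrogen and offset some of that cost. The forecaster settled on a moderate barrier, kept from a very low value by the stabilised, agostic-like start. For the end, the forecaster weighed a strong rhodium-aryl bond and an acid held through its carbonyl oxygen against the lost carbon-hydrogen and carboxylate-metal bonds, and called the step slightly downhill despite the strain. The forecaster pictured a fairly central saddle, with the proton about midway between C5 and O1 and the metal-carbon bond nearly formed.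

OrbMol v2 imitates ωB97M-V/def2-TZVPD; a small network trained at that level on like steps corrected its electronic energies. The whole bears a single positive charge, and the counterion was left out. The scale is gas-phase electronic energy, from the starting form. The path crosses a saddle point 5.9 kcal/mol above the start. One initial conformer underlies the barrier. The barrier is counted from the form with a free carboxylate arm, not from the chelate. For the barrier the guess was 14.0 kcal/mol, 8.1 kcal/mol too high. The electronic energies contain no zero-point energy, and a hydrogen moves in this step. The end lies 8.4 kcal/mol below the start. The guess for end minus start, -3.0 kcal/mol, was 5.4 kcal/mol too high. The same saddle leaves an activation barrier of 14.3 kcal/mol for the way back.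

Now the geometry, one bond at a time. Rh2-C5 measures 2.19 Å at the top, against 2.43 Å at the outset and 2.03 Å at the finish. The guess of 2.19 Å for Rh2-C5 in the transition state met the computed value. C5-H5 is 1.08 Å at the outset and 1.27 Å at the top. On C5-H5 at the saddle the forecaster said 1.35 Å, which is 0.08 Å too long. H5-O1 passes from 1.37 Å at the top to 0.98 Å at the finish. At the top the angle C5-H5-O1 comes to 171°. The remaining readings belong to the atoms around the metal. Rh2-O4 goes from 2.03 Å through 2.08 Å at the top to 2.14 Å. The angle O4-Rh2-C5 measures 97° at the top. The angle N3-Rh2-C5 is 78° at the top and 79° at the finish.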